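The forecaster had before it the two drawn molecules, the bonds that change, and the question asked; it had no geometry, no energy and no orbital of the calculation. The reaction is `CC(=O)[C:1]#[N+:2][O-:7].CS[C:8]#[CH:9]>>CS[c:8]1[o:7][n:2][c:1](C(C)=O)[cH:9]1`, and partner A is `CC(=O)[C:1]#[N+:2][O-:7]`, which bears C1, N2 and O7, and partner B is `[CH:9]#[C:8]SC`, which bears C8 and C9. As drawn, C1 carries an acetyl group, and N2 and O7 bear the formal positive and negative charges. In the other molecule C8 carries the methylthio group and C9 a hydrogen. Two new bonds are needed: C1-C9 forms and O7-C8 forms, and the product contains a ring of five atoms.

From the structures, the forecaster reasoned that the acetyl group would draw electron density away and make C1 the electrophilic end of its molecule. It reasoned that the sulfur lone pair would push density toward the remote carbon, so that C9 should be the nucleophilic carbon of the triple bond. The forecaster concluded that the electronic demands of the two molecules would suit each other, that the frontier gap should be small, and that the barrier should be low for this type of addition. The carbon-carbon bond was expected to run in front of the oxygen-carbon bond, since it would join the most electrophilic atom to the most nucleophilic one. The forecaster thought that attack of oxygen on the carbon bearing sulfur would be the less favourable event, and that the oxygen-carbon distance should stay the longer of the two at the saddle point. It reasoned that a strongly exothermic conversion of two pi bonds into two sigma bonds would push the saddle point toward the reactant side, and that both distances should still be long against their final values.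

The geometry comes before the energies. The optimised saddle point, where the reacting atoms form a ring of five atoms, has a single imaginary frequency of 363i cm-1, and it shows a C1-C9 distance of 2.06 Å at the transition state. On this carbon-carbon separation, the forecast of 2.15 Å for C1-C9 came out 0.09 Å too long, which counts as a hit. The path ends with a C1-C9 distance of 1.42 Å at the product end of the path. The other contact of the saddle point is an O7-C8 distance of 3.41 Å at the transition state. The forecast of 2.55 Å for O7-C8 came out 0.86 Å too short. For this pair the closed ring has an O7-C8 distance of 1.35 Å at the product end of the path. The motion along the imaginary mode is divided between the two contacts as follows: of the stretching of the two forming bonds in the imaginary mode, C1-C9 makes up 91%.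

How far the bonding has come is a separate question from distance. A convention is needed here: by bond order is meant the Wiberg bond order in the IAO basis, by charge the IAO charge, at B3LYP-D3(BJ)/def2-SVP. In these terms C1-C9 has made 25% of its change in bond order at the transition state, and O7-C8 has made 8% of its change in bond order. Within the two molecules the calculation finds a C1-N2 bond order of 2.03 and a C9-C8 bond order of 2.50. As to the overall course, the path runs in two stages through a single transition state, with no minimum between them. On average the two forming bonds stand at 16% of their change in bond order at the transition state. Concerning the position of the saddle point on the path, the blind forecast that the transition state would be early holds: the saddle point is early.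

The frontier orbitals and the charge flow can be stated next. For the orbitals, the gap from the HOMO of partner A to the LUMO of partner B at B3LYP-D3(BJ)/def2-SVP, 7.5 eV, is larger than the gap from the HOMO of partner B to the LUMO of partner A at B3LYP-D3(BJ)/def2-SVP, 3.9 eV. At the saddle point partner B has given up 0.12 e of charge at the transition state.

The energies remain, and their convention is this: unless something else is named, an energy here is an enthalpy at B3LYP-D3(BJ)/def2-TZVP on geometries from B3LYP-D3(BJ)/def2-SVP in the gas phase, and a barrier is counted from the complex of the two partners. A decomposition is available from the separated molecules: the 10.1 kcal/mol of electronic energy to distort partner A, the 3.6 kcal/mol of electronic energy to distort partner B and the electronic interaction energy of -12.4 kcal/mol between them add up to the barrier of 1.3 kcal/mol in electronic energy above the separated molecules at B3LYP-D3(BJ)/def2-SVP in the gas phase. Between the two ends of the path the computed structures give a reaction energy in enthalpy between the minima at the two ends of the path at B3LYP-D3(BJ)/def2-TZVP//B3LYP-D3(BJ)/def2-SVP in the gas phase that comes to -71.9 kcal/mol. The climb from the complex to the saddle point comes out as a 7.6 kcal/mol barrier in enthalpy above the complex of the two partners at B3LYP-D3(BJ)/def2-TZVP//B3LYP-D3(BJ)/def2-SVP in the gas phase. For this quantity, the blind forecast of 10.0 kcal/mol for the barrier in enthalpy above the complex of the two partners at B3LYP-D3(BJ)/def2-TZVP//B3LYP-D3(BJ)/def2-SVP in the gas phase came out 2.4 kcal/mol too high. For steps of this kind the more reliable ωB97M-V/def2-TZVP puts the reaction energy about 10 kcal/mol lower than B3LYP-D3(BJ)/def2-TZVP does, which would make it about -82 kcal/mol in enthalpy for this step. For steps much like this one ωB97M-V/def2-TZVP puts the barrier above the complex of the two partners about 5 kcal/mol higher than B3LYP-D3(BJ)/def2-TZVP does, though ωB97M-V may overshoot there.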